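`C=C/[CH:9]=[CH:1]\[CH:3]=[CH:5]/[CH2:7]C1CCC1>>C=C[CH2:9]/[CH:1]=[CH:3]\[CH:5]=[CH:7]\C1CCC1`

`C=C/[CH:9]=[CH:1]\[CH:3]=[CH:5]/[CH2:7]c1cc(F)cc(F)c1>>C=C[CH2:9]/[CH:1]=[CH:3]\[CH:5]=[CH:7]\c1cc(F)cc(F)c1`

As drawn, from left to right, either reaction is a [1,5]-sigmatropic hydrogen shift.

The cyclobutyl member and the 3,5-difluorophenyl member share the same reacting chain. Each starts as an open-chain triene: a terminal vinyl group is joined to C9, C9 is double-bonded to C1, C1 is singly bonded to C3, C3 is double-bonded to C5, and C5 is singly bonded to C7. C7 is a methylene carbon, and one of its two hydrogens is H7. In both reactions H7-C9 forms and H7-C7 breaks, which carries H7 from one end of the chain to the other. The double bonds shift along with it: C7-C5 rises to a double bond, C3-C1 rises to a double bond, C5-C3 drops to a single bond, and C1-C9 drops to a single bond.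

The one thing changed is the group on C7, the carbon that gives up H7, so the group sits directly on a reacting atom. In the cyclobutyl member it is a four-membered carbon ring, attached through one ring carbon. In the 3,5-difluorophenyl member it is a benzene ring, attached through one ring carbon, with a fluorine atom on each of the two positions meta to that carbon.

Each product keeps its group on C7, which now carries one hydrogen and ends a diene running from C1 to C7. C9 is now a methylene carbon between that diene and the vinyl group.

The geometries come from the gas phase for both media; the kind of energy and the level stay the same throughout: electronic energy, at B3LYP-D3(BJ)/def2-SVP; both members' barriers are counted from the reactant at its lowest located minimum; no lower barrier is named where the two lie within 1.0 kcal/mol. In the gas phase, the cyclobutyl member has a barrier of 39.7 kcal/mol and the 3,5-difluorophenyl member one of 35.9 kcal/mol, a gap of 3.8 kcal/mol with the 3,5-difluorophenyl member as the lower. In a conductor-like polarizable continuum model of acetonitrile the barrier is 40.6 kcal/mol for the cyclobutyl member and 36.8 kcal/mol for the 3,5-difluorophenyl member; between the two lies a gap of 3.8 kcal/mol, the 3,5-difluorophenyl member being the lower. Between the gas phase and the conductor-like model of acetonitrile the two barriers move by +0.9 kcal/mol (the cyclobutyl member) and +0.9 kcal/mol (the 3,5-difluorophenyl member); the gap, the 3,5-difluorophenyl member's barrier less the cyclobutyl member's, stays at -3.8 kcal/mol: unchanged to the tenth. Taking the counted pairs of the class together, 243 pairs of 139 reactions, the same change of medium moves a barrier by 0.6 kcal/mol in the median and a pair's gap by 0.1 kcal/mol, sizes without sign; eight of ten gaps move by 0.4 kcal/mol or less; the order that is called in the gas phase, in 113 pairs, stands in the conductor-like model of acetonitrile in 105, is turned round in none and is too close to call in 8; this pair is one of those counted. When a further pair of the class is taken up, what the gap is in the gas phase serves as the estimate in the conductor-like model of acetonitrile, and eight of ten stay within 0.4 kcal/mol of that; the barriers themselves move at least twice as far: 0.6 kcal/mol in the median against 0.1 kcal/mol; what is counted is what the change of medium does to a pair's gap, not the error of the continuum model. This pair's gap moves by 0.0 kcal/mol, within the allowance of 0.4 kcal/mol; and the order stands: the lower barrier is the 3,5-difluorophenyl member's in the gas phase and in the conductor-like model of acetonitrile.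

How often such an estimate holds was counted on some computed cases of the class; for further cases it may hold less often.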